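`C/[N+:2]([CH2-:7])=[CH:1]/[C:6](C)=O.C[C:9]#[C:8]CC#N>>C[N:2]1[CH2:7][C:9](C)=[C:8](CC#N)[C@@H:1]1[C:6](C)=O`

`C=C/[CH:1]=[N+:2](/C)[CH2-:7].C[C:9]#[C:8]CC#N>>C=C[C@H:1]1[N:2](C)[CH2:7][C:9](C)=[C:8]1CC#N`

The pair shown is made of two reactions of a single class: from left to right as drawn, a 1,3-dipolar cycloaddition of an azomethine ylide to an alkyne each time.

The acetyl member and the vinyl member share one alkyne on the left-hand side: C8 and C9 are its triple-bonded carbons, C9 with a methyl group and C8 with a cyanomethyl group. Its partner in each case is an azomethine ylide, with a methyl group on N2, a double bond from N2 to C1, the positive formal charge on N2, and a methylene end, C7, with the negative formal charge. The right-hand side of each is one neutral molecule, a five-membered ring of N2, C7, C9, C8 and C1. Two bonds form, C1-C8 and C7-C9, and none breaks. C8-C9 drops to a double bond, and the carbon-nitrogen double bond at C1 becomes a single bond. The one group that changes sits on C1: in the acetyl member it is an acetyl group, attached through its carbonyl carbon C6, and in the vinyl member it is a vinyl group. On both sides of either reaction it stands directly on C1, an atom whose bonds change. In the product, C1 is the ring carbon between N2 and C8.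

Right-hand side less left-hand side, taken between the separate, relaxed molecules of the two sides: that is either member's reaction energy; structures are not part of the comparison: reactants and products are the gas-phase ones in both media; the four reaction energies are electronic energies, computed at B3LYP-D3(BJ)/def2-SVP; lower means further towards the negative; at 1.0 kcal/mol or less apart, two reaction energies are too close to call.

For the reaction energy in the gas phase the calculation returns -69.9 kcal/mol for the acetyl member and -79.0 kcal/mol for the vinyl member: a difference of 9.1 kcal/mol, and the vinyl member lies lower.

The acetyl member has a reaction energy of -66.9 kcal/mol in a conductor-like polarizable continuum model of toluene, the vinyl member one of -76.7 kcal/mol; the vinyl member's reaction energy is the lower of the two, by 9.8 kcal/mol.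

The difference, the vinyl member's reaction energy less the acetyl member's, is itself a reaction energy: that of a formal exchange, the vinyl member's reaction run forwards and the acetyl member's run backwards.

Putting the conductor-like model of toluene in place of the gas phase shifts the acetyl member's reaction energy by +3.0 kcal/mol and the vinyl member's by +2.3 kcal/mol; with its sign, the difference is -9.1 kcal/mol before and -9.8 kcal/mol after the change, 0.7 kcal/mol apart.

From 374 reactions of this class 545 pairs were formed and counted: this change of medium shifts a reaction energy by 2.3 kcal/mol and the difference within a pair by 0.4 kcal/mol, median sizes; in eight pairs out of ten the difference changes by at most 0.8 kcal/mol; for the 468 pairs that can be ranked in the gas phase, the ranking in the conductor-like model of toluene is the same in 462, reversed in none and too close to call in 6; this pair was itself counted.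

For a pair of the class that was not counted, take the difference as it stands in the gas phase and use that value in the conductor-like model of toluene: eight pairs out of ten stay within 0.8 kcal/mol; the lower member stays the lower in 462 of 468 pairs that can be ranked; the 0.4 kcal/mol of a difference compares with 2.3 kcal/mol for a reaction energy on its own: at least double; the counts compare one setting with the other and give no verdict on the continuum model.

For this pair the rule is off by 0.7 kcal/mol, a miss within the 0.8 kcal/mol that covers eight pairs in ten; the ranking is the same both times: the vinyl member lies lower in the gas phase and in the conductor-like model of toluene.

How often such an estimate holds was counted on some computed cases of the class; for further cases it may hold less often.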